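Start with the groups in `C[C:3]#[N+:7][N-:4]/[C:2](C)=[N:1]/CC#N>>C[c:3]1[n:7][n:4][c:2](C)[n:1]1CC#N`: C3 carries a methyl group, C2 carries another methyl group, and N1 carries a cyanomethyl group. As drawn, from left to right, this step is a ring closure of an N-imidoyl nitrile imine to a 4H-1,2,4-triazole. The left side is one open-chain molecule. Its nitrile imine unit runs C3, N7, N4, with a triple bond between C3 and N7, the formal plus charge on N7 and the formal minus charge on N4. The imidoyl unit is C2 with its double bond to N1, and N4 is attached to C2 by a single bond. The right side is also one molecule. Its five-membered ring holds three nitrogens and two carbons. The atoms that meet are C3 and N1: C3-N1 is the new bond, and it closes the ring. No pair of atoms bonded on the left comes apart on the right. In a Kekulé drawing of the product, the other changes are in bond multiplicity: C2-N1 drops to a single bond, N4-C2 rises to a double bond, and C3-N7 drops to a double bond. The formal charges on N7 and N4 are gone. Throughout this class one molecule becomes another; the level is B3LYP-D3(BJ)/def2-SVP in the gas phase, for geometries and harmonic frequencies too; for both reaction energies the reactant side's energy is taken off the product side's: a difference between the reactant and the product, each at its lowest located minimum. The correction of this step is +2.4 kcal/mol: its reaction energy is -51.3 kcal/mol in electronic energy and -48.9 kcal/mol with zero-point energy. The correction is a change in zero-point energy, the energy that every vibration keeps even at absolute zero: no molecule is gained or lost here, so the correction reflects stiffer or softer vibrations, not more or fewer of them. Whatever the class, over 14,077 computed steps in which one molecule becomes another, the largest with 26 non-hydrogen atoms, 0.0 kcal/mol is the median correction, and from -0.9 kcal/mol to +1.8 kcal/mol lie four in five; for any such step of a class not counted here the electronic reaction energy stands as the estimate; margin 1.8 kcal/mol. The 33 steps counted for this class have their median correction at +2.3 kcal/mol, and four in five of the corrections lie between +2.1 kcal/mol and +2.9 kcal/mol; the step told here stands inside that range. The reaction energy with zero-point energy of a further step of this class is estimated by its electronic reaction energy plus 2.3 kcal/mol, the margin being 0.6 kcal/mol, that range's farthest reach from its median; neither margin says how accurate a reaction energy is at this level: each measures the spread of the correction. Here the rule by the count of molecules leaves -51.3 kcal/mol as it stands, and the calculation gives -48.9 kcal/mol: a gap of 2.4 kcal/mol, outside that rule's margin of 1.8 kcal/mol. With the class's median instead, -51.3 kcal/mol plus 2.3 kcal/mol makes -49.0 kcal/mol, 0.1 kcal/mol away from the computed -48.9 kcal/mol, inside the class's margin of 0.6 kcal/mol; the nearer estimate is the class's.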